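Start with what sits around the reacting atoms in `CCOC(=O)[C:3]([CH2:5][CH2:6][CH:4]=[CH2:1])=[CH2:9]>>CCOC(=O)[C:3](=[CH2:5])[CH2:9][CH2:1][CH:4]=[CH2:6]`. C3 bears the ester group and is double-bonded to the methylene end C9. From C3 runs a chain of two methylene carbons, C5 and C6. C6 is joined to C4, which is double-bonded to the methylene end C1.

What has to change? C1-C9 forms as a new bond, and C6-C5 breaks. C3-C9 drops to a single bond, and so does C1-C4. C5-C3 rises to a double bond, and so does C4-C6. In the product C3 still bears the ester group, now double-bonded to C5, and the chain runs from C3 through C9, C1 and C4 to C6. Strip the labels and both sides are one molecule, `C=CCCC(=C)C(=O)OCC`.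

The step drawn here, read from left to right, is a Cope rearrangement.

At the saddle point the reacting atoms form a ring of six atoms, and its shape is a boat.

What would you expect from the structures alone? The forecaster reasoned that reactant and product were the same molecule. It concluded that the two ends should lie level in energy. The forecaster pictured the two allylic halves eclipsed in the boat. It reasoned that this would cost energy against the staggered chair. The forecaster argued that the ester group on C3 could delocalize the character building up there. It judged that this help should be balanced against the boat penalty.

So how high is the climb? What follows is electronic energy at ωB97M-V/def2-TZVP on geometries from B3LYP-D3(BJ)/def2-SVP in the gas phase wherever nothing else is named, with each barrier counted from the reactant at its lowest located minimum. The calculation gives a 44.3 kcal/mol barrier in electronic energy above the reactant at its lowest located minimum at ωB97M-V/def2-TZVP//B3LYP-D3(BJ)/def2-SVP in the gas phase. The blind forecast of 38.0 kcal/mol for the barrier in electronic energy above the reactant at its lowest located minimum at ωB97M-V/def2-TZVP//B3LYP-D3(BJ)/def2-SVP in the gas phase lies 6.3 kcal/mol under the calculated value.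

Now, where do you start the count? You can also start at the minimum that stands at the reactant end of the path. From there you read a 44.3 kcal/mol barrier in electronic energy above the minimum at the reactant end of the path at ωB97M-V/def2-TZVP//B3LYP-D3(BJ)/def2-SVP in the gas phase.

And if you keep the geometries and change the level? On the geometries optimised at B3LYP-D3(BJ)/def2-SVP, the saddle point's and those of the minima on both sides, the barrier in electronic energy above the reactant at its lowest located minimum in the gas phase comes to 38.5 kcal/mol at B3LYP-D3(BJ)/def2-SVP, 42.3 kcal/mol at M06-2X/6-311+G(d,p), 43.0 kcal/mol at M06-2X/6-31G(d), 45.5 kcal/mol at ωB97X-D/def2-SVP and 44.3 kcal/mol at ωB97M-V/def2-TZVP. Take the shifts against the geometry's own level one at a time. First, in electronic energy in the gas phase, the change from B3LYP-D3(BJ)/def2-SVP to M06-2X/6-31G(d)//B3LYP-D3(BJ)/def2-SVP raises the barrier, counted from the reactant at its lowest located minimum, by 4.5 kcal/mol. Next, in electronic energy in the gas phase, the change from B3LYP-D3(BJ)/def2-SVP to M06-2X/6-311+G(d,p)//B3LYP-D3(BJ)/def2-SVP raises the barrier, counted from the reactant at its lowest located minimum, by 3.8 kcal/mol. Then, in electronic energy in the gas phase, the change from B3LYP-D3(BJ)/def2-SVP to ωB97X-D/def2-SVP//B3LYP-D3(BJ)/def2-SVP raises the barrier, counted from the reactant at its lowest located minimum, by 7.0 kcal/mol.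

Where does the step lead you? The path closes on a reaction energy in electronic energy between the minima at the two ends of the path at ωB97M-V/def2-TZVP//B3LYP-D3(BJ)/def2-SVP in the gas phase that comes to 0.6 kcal/mol. The geometry's own level has a reaction energy in electronic energy between the minima at the two ends of the path at B3LYP-D3(BJ)/def2-SVP in the gas phase that comes to 0.7 kcal/mol. The two sides show a reaction energy in electronic energy between the separate, relaxed molecules of the two sides at ωB97M-V/def2-TZVP//B3LYP-D3(BJ)/def2-SVP in the gas phase that comes to 0.2 kcal/mol. The blind forecast of 0.0 kcal/mol for the reaction energy in electronic energy between the separate, relaxed molecules of the two sides at ωB97M-V/def2-TZVP//B3LYP-D3(BJ)/def2-SVP in the gas phase lies 0.2 kcal/mol under the calculated value and counts as a hit.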